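Notes to self, starting at the reactant end, with both partners still whole. The first is `CC(=O)[N-:6][N+:2](C)=[CH2:3]`: N2 carries a methyl group and a formal positive charge and is drawn with a double bond to the methylene carbon C3; its neighbour N6 carries the formal negative charge and the acetyl group. The second is `CO[CH:7]=[CH2:5]`: the double bond C7-C5, with the methoxy group on C7 and C5 as the bare methylene end.

The product is `CO[C@@H:7]1[CH2:3][N:2](C)[N:6](C(C)=O)[CH2:5]1`, a five-membered ring. Reading the labels round it gives C7, C3, N2, N6, C5 and back to C7. Two bonds form: C3-C7 is a new bond from the methylene carbon to the carbon with the methoxy group, and N6-C5 is a new bond from the acylated nitrogen to the methylene end of the alkene. C3-N2 drops to a single bond. C7-C5 drops to a single bond as well. Both formal charges are gone in the drawn product. The shape of the transition state in the calculation is exo.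

Questions to carry along the path. Where do the atoms of the two new bonds stand near the start of the stretch in which the bonds change, and what is the energy there? Where on that stretch does the transition state lie? How high is the barrier? Does the bond change come in one stage or in several? What do the two new bonds look like past the top?

Conventions, so I do not mix things up later: charges are IAO charges and bond orders are Wiberg bond orders in the IAO basis. For the energies, barriers are counted from the complex of the two partners; unless something else is named they are given in electronic energy, in the gas phase, at B3LYP-D3(BJ)/def2-SVP.

Start with the two pairs of atoms that have to meet, C3 with C7 and N6 with C5. In the calculation, at 2% of the stretch of the path in which the bonds change the electronic energy at B3LYP-D3(BJ)/def2-SVP in the gas phase is 6.4 kcal/mol above the complex of the two partners, with C3-C7 at 2.76 Å (bond order 0.06), N6-C5 at 2.64 Å (0.05).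

Next thing to locate is the top of the profile. On the computed path the transition state comes at 47% of the stretch of the path in which the bonds change. As a verdict on its position, judged by how far the bond changes have come, the transition state is early. The climb to it comes out as a barrier of 15.9 kcal/mol in electronic energy above the complex of the two partners at B3LYP-D3(BJ)/def2-SVP in the gas phase. A single point on the same geometry gives a barrier of 19.7 kcal/mol in electronic energy above the complex of the two partners at ωB97M-V/def2-TZVP//B3LYP-D3(BJ)/def2-SVP in the gas phase.

Now the question of stages. Here along the path the bonds change in one stage. For each new bond there is a marker of its own: C3-C7 reaches half of its change at 53% of the stretch of the path in which the bonds change, and N6-C5 reaches half of its change at 59% of that stretch.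

Last, look again at the same two contacts on the product side of the top, with lengths and bond orders side by side. The optimised path shows that at 74% of the stretch of the path in which the bonds change the electronic energy at B3LYP-D3(BJ)/def2-SVP in the gas phase is 2.1 kcal/mol above the complex of the two partners, with C3-C7 at 1.77 Å (bond order 0.80), N6-C5 at 1.95 Å (0.68).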